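`N#C[C:6]1=[CH:1]C[CH:5]=[CH:7]1.C[C:3](C1CC1)=[S:2]`

Student: What changes in this cycloaddition when the cyclopropyl group on C3 is swapped for a methoxymethyl group?

Tutor: Exactly one group changes, and it sits on C3. Take the cyclopropyl member, drawn as a reaction: `N#C[C:6]1=[CH:1]C[CH:5]=[CH:7]1.C[C:3](C1CC1)=[S:2]>>C[C@:3]1(C2CC2)[C@H:1]2C[C@H:5]([CH:7]=[C:6]2C#N)[S:2]1`. The diene is `N#C[C:6]1=[CH:1]C[CH:5]=[CH:7]1`, with the cyano group on C6 and a ring methylene joining C1 to C5. Its partner is `C[C:3](C1CC1)=[S:2]`, where C3 is doubly bonded to S2 and carries a methyl group and the cyclopropyl group, a ring of three carbons. In the other member the partner is `COC[C:3](C)=[S:2]`: the methyl group is still on C3, and the methoxymethyl group takes the place of the cyclopropyl group, its oxygen two bonds from C3.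

Now read the bonds off the drawing. C1-C3 forms and C5-S2 forms. C3-S2 drops to a single bond, C1-C6 and C7-C5 drop to single bonds, and C6-C7 rises to a double bond. The varied group therefore stands directly on an atom that gains a bond.

That leaves some open questions. How high is the barrier in each member? What do the two transition states look like? Where does each step end?

Start with the barrier. Unless the sentence names something else, read every energy as electronic energy at ωB97M-V/def2-TZVP on geometries from B3LYP-D3(BJ)/def2-SVP in the gas phase and every barrier as measured from the separated molecules. Between the two members, going from the methoxymethyl member to the cyclopropyl member raises the barrier in electronic energy above the separated molecules at ωB97M-V/def2-TZVP//B3LYP-D3(BJ)/def2-SVP in the gas phase by 4.0 kcal/mol, from 7.5 kcal/mol to 11.5 kcal/mol.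

Next, the transition states. The cyclopropyl member's has a ring of six reacting atoms and is exo. The methoxymethyl member's has a ring of six reacting atoms and is exo. The charges are IAO charges and the bond orders are of Wiberg's kind, in the IAO basis, at B3LYP-D3(BJ)/def2-SVP. On position along the path, the transition state is early in both members.

The next bond to ask about is C1-C3, the one that reaches the varied carbon, and then its partner C5-S2. How far have these two come in each member, what charge sits on C3, S2, C1 and C5, and how evenly do the bonds change? The two members are about the same in the mean share of their change in bond order that the two forming bonds have made, the charge on C1, the charge on C5, the charge on C3, the charge on S2 and the synchronicity, all at the transition state.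

Then the end of the step, where both products carry the new ring. The reaction energy in electronic energy between the separate, relaxed molecules of the two sides at ωB97M-V/def2-TZVP//B3LYP-D3(BJ)/def2-SVP in the gas phase for the cyclopropyl member, -26.1 kcal/mol, is higher than that for the methoxymethyl member, -31.7 kcal/mol.

One more look at the barriers, on the geometries' own footing: the barrier in electronic energy above the separated molecules at B3LYP-D3(BJ)/def2-SVP in the gas phase for the methoxymethyl member, 0.8 kcal/mol, is lower than that for the cyclopropyl member, 5.6 kcal/mol.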